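`C[N:5]=[N+:9]=[N-:4].CC(=O)N(C)[C:2](C)=[CH2:1]`

Five atoms, N5, N9, N4, C2 and C1, make up the ring in which the bonds change at the saddle point of `C[N:5]=[N+:9]=[N-:4].CC(=O)N(C)[C:2](C)=[CH2:1]>>CC(=O)N(C)[C@:2]1(C)[N:4]=[N:9][N:5](C)[CH2:1]1`. The step drawn here, read from left to right, is a 1,3-dipolar cycloaddition of an azide to an alkene. The structures can be read from left to right. In the azide, N5 carries a methyl group, N9 is the central nitrogen and N4 is the terminal one. In the alkene, C1 is a methylene end, while C2 bears a methyl group and the nitrogen of an amide, and that nitrogen carries a methyl group and an acetyl group. N5-C1 and N4-C2 are the new bonds. C1-C2 drops to a single bond. N5-N9 drops to a single bond as well. The product holds a five-membered ring, with the methyl group and the amide nitrogen both on C2.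

The saddle point and the minima on both sides were optimised at B3LYP-D3(BJ)/def2-SVP. The structures alone give no height for the barrier and no energy for the step. How high is the barrier at the level that produced these geometries, what reaction energy belongs to it, and by how much does each number differ at other levels?

What follows is electronic energy at B3LYP-D3(BJ)/def2-SVP in the gas phase, with each barrier counted from the separated molecules, wherever nothing else is named. On that footing the saddle point carries a 15.8 kcal/mol barrier above the separated molecules, in electronic energy at B3LYP-D3(BJ)/def2-SVP in the gas phase. The step as drawn has a -29.8 kcal/mol reaction energy between the separate, relaxed molecules of the two sides, in electronic energy at B3LYP-D3(BJ)/def2-SVP in the gas phase.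

Three further levels remain, each a single point on those structures.

The first of these assigns the saddle point a 23.4 kcal/mol barrier above the separated molecules, in electronic energy at B3LYP/6-31G(d)//B3LYP-D3(BJ)/def2-SVP in the gas phase. The step then comes out with a -24.3 kcal/mol reaction energy between the separate, relaxed molecules of the two sides, in electronic energy at B3LYP/6-31G(d)//B3LYP-D3(BJ)/def2-SVP in the gas phase. Set against B3LYP-D3(BJ)/def2-SVP, B3LYP/6-31G(d)//B3LYP-D3(BJ)/def2-SVP raises the barrier, counted from the separated molecules, by 7.6 kcal/mol; both barriers are in electronic energy in the gas phase.

The second assigns the saddle point an 18.1 kcal/mol barrier above the separated molecules, in electronic energy at M06-2X/6-31G(d)//B3LYP-D3(BJ)/def2-SVP in the gas phase. For the step it has a -37.5 kcal/mol reaction energy between the separate, relaxed molecules of the two sides, in electronic energy at M06-2X/6-31G(d)//B3LYP-D3(BJ)/def2-SVP in the gas phase. Set against B3LYP-D3(BJ)/def2-SVP, M06-2X/6-31G(d)//B3LYP-D3(BJ)/def2-SVP raises the barrier, counted from the separated molecules, by 2.3 kcal/mol; both barriers are in electronic energy in the gas phase.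

The third assigns the saddle point a 23.5 kcal/mol barrier above the separated molecules, in electronic energy at M06-2X/def2-TZVP//B3LYP-D3(BJ)/def2-SVP in the gas phase. For the step it has a -29.5 kcal/mol reaction energy between the separate, relaxed molecules of the two sides, in electronic energy at M06-2X/def2-TZVP//B3LYP-D3(BJ)/def2-SVP in the gas phase. Set against B3LYP-D3(BJ)/def2-SVP, M06-2X/def2-TZVP//B3LYP-D3(BJ)/def2-SVP raises the barrier, counted from the separated molecules, by 7.7 kcal/mol; both barriers are in electronic energy in the gas phase.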